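Drawn out, the reactant `CN1C[C:3](=O)[N:2]2[NH:9][CH:6]12` is a fused bicycle. A five-membered ring carries a methyl-bearing nitrogen, a methylene group, the carbonyl carbon C3, the nitrogen N2 and the carbon C6. A three-membered ring of N2, N9 and C6 shares the N2-C6 edge with it. N9 bears a hydrogen and is bonded to both N2 and C6; the carbonyl group on C3 stands next to N2. In the product `CN1[CH:6]=[N:2][NH:9][C:3](=O)C1` the small ring is gone and a single six-membered ring remains. To get there, N9-C3 forms, C3-N2 breaks, N9-C6 breaks, and C6-N2 rises to a double bond. The reacting atoms C3, N2, N9 and C6 make up a four-membered arrangement at the transition state, and the labelled equation is `CN1C[C:3](=O)[N:2]2[NH:9][CH:6]12>>CN1C[C:3](=O)[NH:9][N:2]=[CH:6]1`.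

What would one expect of the sequence from the structures alone? The forecaster reasoned that the lone pair on N9 would attack the carbonyl carbon C3 at the outset, since amine nitrogens add to carbonyl groups readily. It reasoned that C3-N2 would weaken as the new bond develops. The forecaster thought that N9-C6 would be the last to go, because N2 should push its lone pair toward C6 only once the acyl group has left it. The forecaster concluded that the motion would run as two stages through a single transition state. The forecaster judged that the awkward four-centre acyl shift and the loss of amide conjugation would raise the barrier, and that the opening of the small ring would lower it. Because bonds would be made and broken side by side, it expected the transition state to be central.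

Two conventions are needed for following the path: what follows is electronic energy at B3LYP-D3(BJ)/def2-SVP in the gas phase wherever nothing else is named, with each barrier counted from the minimum at the reactant end of the path, and the bond orders are of Wiberg's kind, in the IAO basis.

The place to look is the top of the profile, where the state of all three single bonds around N9 and C3 can be read at once: 36% into the stretch of the path in which the bonds change, the electronic energy at B3LYP-D3(BJ)/def2-SVP in the gas phase stands at 37.2 kcal/mol above the minimum at the reactant end of the path; N9-C3 is 1.82 Å long (bond order 0.46), C3-N2 is 1.47 Å long (0.85), N9-C6 is 2.13 Å long (0.19). On the sequence: the blind forecast that N9-C3 would change before N9-C6 along the path does not hold: along the path N9-C6 changes before N9-C3. On the number of stages: the forecast that the path would run in two stages does not hold: along the path the bonds change in one stage. On the position of the saddle point: the forecast that the transition state would be central holds: judged by how far the bond changes have come, the transition state is central.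

The height of this point is what the calculation gives as a 37.2 kcal/mol barrier in electronic energy above the minimum at the reactant end of the path at B3LYP-D3(BJ)/def2-SVP in the gas phase. A single-point energy on the same geometry gives a 39.0 kcal/mol barrier in electronic energy above the minimum at the reactant end of the path at ωB97M-V/def2-TZVP//B3LYP-D3(BJ)/def2-SVP in the gas phase. On the height: the blind forecast of 33.0 kcal/mol for the barrier in electronic energy above the minimum at the reactant end of the path at B3LYP-D3(BJ)/def2-SVP in the gas phase was 4.2 kcal/mol too low.

What remains to inspect is the product end, where the six-membered ring stands with N9 attached to the carbonyl carbon: 99% into the stretch of the path in which the bonds change, the electronic energy at B3LYP-D3(BJ)/def2-SVP in the gas phase stands at -26.9 kcal/mol above the minimum at the reactant end of the path; N9-C3 is 1.41 Å long (bond order 1.06), C3-N2 is 2.29 Å long (0.04), N9-C6 is 2.26 Å long (0.06).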